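The beta-lactone `C[C:6]1(C)[C:8](=O)[O:4][C@@H:3]1C(F)(F)F` is built on a four-membered ring whose atoms run C6, C8, O4, C3 and back to C6. C6 carries two methyl groups and no hydrogen. C8, its neighbour, is the carbonyl carbon of the lactone and bears the one oxygen outside the ring. O4 is the ring oxygen, bound to C8 and to C3. C3 carries one hydrogen and the trifluoromethyl group. It is the one stereocentre of the molecule. C6 and C3 are directly bonded, so the two methyl groups and the trifluoromethyl group stand on adjacent ring atoms.

The reaction as drawn is `C[C:6]1(C)[C:8](=O)[O:4][C@@H:3]1C(F)(F)F>>C[C:6](C)=[C:8]=O.FC(F)(F)[CH:3]=[O:4]`. Set against the lactone, the right-hand side holds two molecules and no ring. Two bonds of the ring break: C6-C3 and O4-C8. They are opposite sides of the ring, so each ring atom loses exactly one of its two ring bonds and keeps the other. The two remaining sides, C6-C8 and C3-O4, become the links within the two fragments. C6-C8 rises to a double bond. C3-O4 rises to a double bond. On one side stands the ketene `C[C:6](C)=[C:8]=O`: C6 still holds both methyl groups, and C8, still bound to its carbonyl oxygen, now has double bonds to two neighbours. On the other side stands the aldehyde `[O:4]=[CH:3]C(F)(F)F`: C3 keeps its hydrogen and the trifluoromethyl group, O4 has become a carbonyl oxygen, and C3 is a stereocentre no longer. Every pair of atoms joined on the right is already joined on the left. The step is formally the reverse of the addition of this ketene across the carbonyl group of this aldehyde. How high is the saddle point between the lactone and this pair of molecules?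

No structure was relaxed in a solvent: each number there rests on single points at the gas-phase geometries and is set against the gas phase; energies are electronic, at B3LYP-D3(BJ)/def2-SVP, the barrier counted from the minimum at the reactant end of the path; 0.5 kcal/mol or less counts as about the same. This ring opening has a barrier of 58.7 kcal/mol in the gas phase in the calculation. The conductor-like model lowers the barrier by 1.2 kcal/mol in acetonitrile and lowers it by 0.6 kcal/mol in toluene. SMD lowers the barrier by 0.6 kcal/mol in acetonitrile and lowers it by 0.1 kcal/mol in toluene: the second counts as about the same as in the gas phase. Between the conductor-like model and SMD the barrier differs most for acetonitrile: by 0.6 kcal/mol, SMD's being the higher. The charges are IAO charges. The labelled atoms are C6, C8, O4 and C3, the ring atoms of the lactone as drawn: C6-C3 and O4-C8 break at them, C6-C8 rises to a double bond and C3-O4 rises to a double bond. The labelled atoms bear 0.38 e more charge, whatever its sign, at the transition state than at the reactant end of the path. Take 100 steps computed alike whose labelled atoms bear over 0.10 e more charge, signs aside, at the transition state: acetonitrile in the conductor-like model lowers the barrier in 71 of them, leaves it about the same in 20 and raises it in 9; this step is among the 71 with the lower barrier; in SMD acetonitrile lowers this step's barrier.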